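`C[Si](C)(C)O[CH2:9][CH2:7][O:8][CH:1]=[O:5]>>C[Si](C)(C)O[CH:9]=[CH2:7].[O:8]=[CH:1][OH:5]`

`COC(=O)c1ccc([CH2:9][CH2:7][O:8][CH:1]=[O:5])cc1>>COC(=O)c1ccc([CH:9]=[CH2:7])cc1.[O:8]=[CH:1][OH:5]`

The two reactions drawn here belong to one class: read from left to right, each is an ester pyrolysis (syn elimination of an acid from a carboxylic or carbonic ester).

Same in both: a formate ester on a two-carbon chain. C1 is the formyl carbon, double-bonded to O5 and single-bonded to O8. O8 sits on the methylene carbon C7, C7 is joined to C9, and C9 carries H9, the hydrogen that moves. The bond changes are also shared. H9-O5 forms, H9-C9 breaks and C7-O8 breaks. C9-C7 rises to a double bond, O8-C1 rises to a double bond, and C1-O5 drops to a single bond. At the transition state, H9, O5, C1, O8, C7 and C9 form a ring of six atoms.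

Now the one change. The varied group sits directly on C9, a reacting atom: the one that gives up H9. In the trimethylsiloxy member, C9 is bonded to the oxygen of the trimethylsiloxy group, whose silicon bears three methyl groups. In the 4-(methoxycarbonyl)phenyl member, C9 is bonded to a carbon of a benzene ring, and the methyl ester group stands para to that carbon.

Products: each reaction gives formic acid, with O8 as its carbonyl oxygen on C1 and the former H9 on O5. The other product is an alkene with a terminal methylene at C7. The trimethylsiloxy member gives trimethylsilyl vinyl ether; the 4-(methoxycarbonyl)phenyl member gives a styrene with the methoxycarbonyl group para to the vinyl group.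

Every barrier below is computed at B3LYP-D3(BJ)/def2-SVP in the gas phase; the two barriers have one kind of zero: the reactant at its lowest located minimum; the geometries come from B3LYP-D3(BJ)/def2-SVP for both kinds of energy, the harmonic frequencies from the same level; two barriers that lie 1.0 kcal/mol or less apart count as too close to call; zero-point-corrected means that the zero-point energy of the harmonic vibrations is added to the electronic energy.

In electronic energy the barrier is 52.1 kcal/mol for the trimethylsiloxy member and 45.1 kcal/mol for the 4-(methoxycarbonyl)phenyl member: the 4-(methoxycarbonyl)phenyl member has the lower one, by 7.0 kcal/mol.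

The trimethylsiloxy member's barrier stands at 47.3 kcal/mol and the 4-(methoxycarbonyl)phenyl member's at 40.4 kcal/mol in the zero-point-corrected energy: the 4-(methoxycarbonyl)phenyl member has the lower one, by 6.9 kcal/mol.

From electronic energy to the zero-point-corrected energy the trimethylsiloxy member's barrier moves by -4.8 kcal/mol and the 4-(methoxycarbonyl)phenyl member's by -4.7 kcal/mol; the gap between the two, counted as the 4-(methoxycarbonyl)phenyl member's barrier less the trimethylsiloxy member's, changes from -7.0 kcal/mol to -6.9 kcal/mol, by 0.1 kcal/mol.

Among 157 counted pairs that 169 reactions of the class form, the sizes of the moves have these medians: 4.6 kcal/mol for a barrier, 0.2 kcal/mol for a gap; for eight of ten gaps the move is 0.4 kcal/mol or less; 105 of the pairs have a gap that is called in electronic energy: in the zero-point-corrected energy the order is kept in 102 of these, turned round in none and too close to call in 3; this pair is among those counted.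

Where a further pair of the class comes in, what the gap is in electronic energy serves as the estimate in the zero-point-corrected energy, and 0.4 kcal/mol is what eight of ten keep within; against a gap's 0.2 kcal/mol, a barrier's own median move is 4.6 kcal/mol: twice as much or more; these numbers leave aside how near the harmonic treatment comes to the truth.

With 0.1 kcal/mol, the move of this pair's gap lies within the 0.4 kcal/mol that eight of ten keep; the 4-(methoxycarbonyl)phenyl member has the lower barrier in electronic energy and in the zero-point-corrected energy alike: the order holds.

How often such an estimate holds was counted on some computed cases of the class; for further cases it may hold less often.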